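What happens to each atom in this step, and how high is its barrier? Look at the groups around the reacting atoms in the reaction as drawn: `C[C:7](=[O:8])[O:1][CH2:6][CH2:3]CC#N>>C[C:7]([OH:8])=[O:1].N#CC[CH:3]=[CH2:6]`. The step drawn here, read from left to right, is an ester pyrolysis (syn elimination of an acid from a carboxylic or carbonic ester).

The reactant, `C[C:7](=[O:8])[O:1][CH2:6][CH2:3]CC#N`, is an acetate ester. On its acid side, C7 bears a methyl group, is double-bonded to O8 and is single-bonded to O1. O1 is the ester oxygen, and it links C7 to C6, a methylene carbon of the chain. C6 carries two hydrogens and is bonded to C3, the neighbouring carbon along the chain. C3 carries two hydrogens of its own, one of them named H3, and a cyanomethyl group. The methylene carbon of that group stands between C3 and the cyano group, which is therefore attached to the chain one carbon away from C3.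

Now to the bonds. H3-C3 breaks and H3-O8 forms, which carries H3 from the carbon C3 across to the carbonyl oxygen O8. C6-O1 breaks, and this cuts the ester oxygen from the chain, giving two molecules. One is acetic acid, `C[C:7](=[O:1])[OH:8]`: O1-C7 rises to a double bond, C7-O8 drops to a single bond, and O8 bears the former H3. The other is `[CH2:6]=[CH:3]CC#N`: C3-C6 rises to a double bond, C6 is now a methylene end, and C3 bears one hydrogen and the cyanomethyl group. At the saddle point, H3, C3, C6, O1, C7 and O8 form a ring of six atoms.

Geometries from B3LYP-D3(BJ)/def2-SVP; on them electronic energies in the gas phase, barriers from the reactant at its lowest located minimum. The barrier of this step: 49.9 kcal/mol at B3LYP/def2-SVP; 49.3 kcal/mol at B3LYP-D3(BJ)/def2-SVP; the move, -0.6 kcal/mol. Of its class 202 steps are computed alike: for them that move has a median of -0.2 kcal/mol, and eight of ten lie between -1.0 kcal/mol and +0.7 kcal/mol: this step lies inside that span. Between B3LYP/def2-SVP and B3LYP-D3(BJ)/def2-SVP the class's median move is small, -0.2 kcal/mol: on a next step of this class computed alike it is the allowance that counts: 0.9 kcal/mol around the barrier at B3LYP/def2-SVP with the median added, as in eight of ten or more of these steps. On this step itself 49.9 kcal/mol with the median added gives 49.7 kcal/mol, 0.4 kcal/mol from the 49.3 kcal/mol at B3LYP-D3(BJ)/def2-SVP: within that allowance; with nothing added the two barriers lie 0.6 kcal/mol apart; this step is one of the 202 steps counted.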